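`COC(=O)c1ccc([C@H:4]2[CH:8]=[C:3](C(F)(F)F)[O:6]2)cc1>>COC(=O)c1ccc(/[CH:4]=[CH:8]/[C:3](C(F)(F)F)=[O:6])cc1`

`C[Si](C)(C)[C@H:4]1[CH:8]=[C:3](C(F)(F)F)[O:6]1>>C[Si](C)(C)/[CH:4]=[CH:8]/[C:3](C(F)(F)F)=[O:6]`

The two reactions drawn here belong to one class: read from left to right, each is a four-electron ring opening of a 2H-oxete.

Common to both reactions are the ring, the trifluoromethyl group and the bonds that change. In the 4-(methoxycarbonyl)phenyl member and the trimethylsilyl member alike, the reactant is a four-membered ring of three carbon atoms and one oxygen atom, with one carbon-carbon double bond inside the ring. In the labels of the drawing, O6 is bonded to C3 and C4, C8 stands between C3 and C4, and the ring double bond is C3-C8. C3 carries the trifluoromethyl group. C4 is the saturated ring carbon and carries one hydrogen.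

In both members, O6-C4 breaks and the ring opens. O6-C3 rises to a double bond, C8-C4 rises to a double bond, and C3-C8 drops to a single bond.

The one group that is changed sits on C4, an atom of the bond that breaks. In the 4-(methoxycarbonyl)phenyl member it is a benzene ring attached directly to C4, with a methyl ester in the para position. In the trimethylsilyl member it is a silicon atom attached directly to C4 and bearing three methyl groups.

The products are open-chain enones. In each, C3 is a ketone carbon bearing the trifluoromethyl group, and this ketone carbon and the changed group are drawn trans across the alkene.

At 1.0 kcal/mol or less a gap counts as too close to call; a barrier means, for both members, the height above the reactant at its lowest located minimum; one set of geometries, from the gas phase, serves both media; all barriers here are electronic energies from one level, B3LYP-D3(BJ)/def2-SVP.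

For the 4-(methoxycarbonyl)phenyl member the barrier in the gas phase is 16.1 kcal/mol, for the trimethylsilyl member it is 25.5 kcal/mol: the two lie 9.4 kcal/mol apart, and the 4-(methoxycarbonyl)phenyl member has the lower barrier.

In a conductor-like polarizable continuum model of acetonitrile the calculation gives 14.3 kcal/mol for the 4-(methoxycarbonyl)phenyl member and 23.9 kcal/mol for the trimethylsilyl member; between the two lies a gap of 9.6 kcal/mol, the 4-(methoxycarbonyl)phenyl member being the lower.

Going from the gas phase to the conductor-like model of acetonitrile, the barrier of the 4-(methoxycarbonyl)phenyl member moves by -1.8 kcal/mol, that of the trimethylsilyl member by -1.6 kcal/mol; the gap between the two, counted as the trimethylsilyl member's barrier less the 4-(methoxycarbonyl)phenyl member's, changes from +9.4 kcal/mol to +9.6 kcal/mol, by 0.2 kcal/mol.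

With 368 pairs of 264 reactions of this class counted, a single barrier moves by a median of 1.8 kcal/mol, the gap of a pair by a median of 0.4 kcal/mol, signs left aside; eight of ten gaps keep within 0.9 kcal/mol; the order that is called in the gas phase, in 296 pairs, stands in the conductor-like model of acetonitrile in 287, is turned round in none and is too close to call in 9; this pair is one of those counted.

With a further pair of the class in view, take the gap in the gas phase as the estimate of the gap in the conductor-like model of acetonitrile, usually to within 0.9 kcal/mol; a barrier by itself moves by 1.8 kcal/mol in the median, at least twice as far as a gap (0.4 kcal/mol); how true the continuum model is lies outside these numbers.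

With 0.2 kcal/mol, the move of this pair's gap lies within the 0.9 kcal/mol that eight of ten keep; the order of the two holds, with the 4-(methoxycarbonyl)phenyl member the lower in the gas phase as in the conductor-like model of acetonitrile.

How often such an estimate holds was counted on some computed cases of the class; for further cases it may hold less often.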